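Start with what is drawn. The reactant `Oc1c[cH:5][nH:3][cH:8]1` is a five-membered ring with one nitrogen, N3, which already carries a hydrogen of its own. N3 is bonded to two ring carbons, C5 and C8. C8 carries the hydrogen H8 and sits next to the carbon that bears the hydroxyl group. In the product `OC1=[C-:8][NH2+:3][CH:5]=C1` the nitrogen holds two hydrogens and a formal positive charge, and C8 is left with a formal negative charge. Two bonds do the work as drawn. C8-H8 breaks. N3-H8 forms. C8 and N3 are direct neighbours, so the reacting atoms H8, C8 and N3 make up a ring of three atoms at the transition state.

What would one guess from the structures alone? The forecaster reasoned that moving a hydrogen between two directly bonded atoms should force a tight bridged arrangement with both partial bonds stretched. It reasoned that the ring's stabilisation would be spent and that charge would be separated on adjacent atoms, so the product should lie high above the reactant. The forecaster expected the hydroxyl group to give the negative carbon no help. The forecaster concluded that both effects should add to the height of the barrier. The forecaster inferred that a high-lying product should put the transition state late. It thought that C8-H8 would have to stretch before H8 could come within reach of N3, so the breaking bond was expected to change before the forming one. The whole transfer was pictured as one continuous motion over one saddle, which should mean a single stage.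

Now walk the path. Two conventions come in here: the level is B3LYP-D3(BJ)/def2-SVP in the gas phase and the energies are given in electronic energy, unless something else is named; a barrier is counted from the minimum at the reactant end of the path, and the bond orders are of Wiberg's kind, in the IAO basis. The thing to watch is where H8 stands between its two partners. According to the calculation, 29% into the stretch of the path in which the bonds change, the electronic energy at B3LYP-D3(BJ)/def2-SVP in the gas phase stands at 71.9 kcal/mol above the minimum at the reactant end of the path; N3-H8 is 1.41 Å long (bond order 0.17), C8-H8 is 1.23 Å long (0.72).

Next, look for the top of the climb. The calculation gives an 86.3 kcal/mol barrier in electronic energy above the minimum at the reactant end of the path at B3LYP-D3(BJ)/def2-SVP in the gas phase, and on the same geometries it gives an 82.8 kcal/mol barrier in electronic energy above the minimum at the reactant end of the path at ωB97M-V/def2-TZVP//B3LYP-D3(BJ)/def2-SVP in the gas phase. On the height, the blind forecast of 68.0 kcal/mol for the barrier in electronic energy above the minimum at the reactant end of the path at B3LYP-D3(BJ)/def2-SVP in the gas phase came out 18.3 kcal/mol too low.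

Where on the path does that top lie? By the calculation, the transition state comes at 60% of the stretch of the path in which the bonds change. On the position, the blind forecast that the transition state would be late holds: judged by how far the bond changes have come, the transition state is late.

How do the two bonds to H8 share the change? In the calculation C8-H8 is half changed at 48% of the stretch of the path in which the bonds change, and N3-H8 is half changed at 51% of that stretch. At the saddle itself, C8-H8 and N3-H8 are about equally far along at the transition state. On the sequence, the blind forecast that C8-H8 would change before N3-H8 along the path stays open: the calculation does not settle it.

Beyond the saddle, look again at H8 and its two partners on the way to the product. The calculation finds that 73% into the stretch of the path in which the bonds change, the electronic energy at B3LYP-D3(BJ)/def2-SVP in the gas phase stands at 85.0 kcal/mol above the minimum at the reactant end of the path; N3-H8 is 1.08 Å long (bond order 0.68), C8-H8 is 1.57 Å long (0.18).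

That leaves the shape of the path as a whole: the blind forecast that the path would run in one stage holds: the path has a single stage.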